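Notes to self on the ketene acid `C[C:3](=[C:9]=O)[CH2:1][C:4](=O)O`. Read the drawing before anything else. C3 carries a methyl group, the ketene carbon C9 through a double bond, and the methylene C1. C9 is doubly bonded to oxygen on its other side. C1 is bonded to C4, and C4 is the carbon of the carboxylic acid group. The four labelled carbons are therefore C9, C3, C1 and C4 in a row, with the acid at one tip and the ketene oxygen at the other.

The fork. Channel 1 is `C[C:3](=[C:9]=O)[CH2:1][C:4](=O)O>>C[C:3]1([C:4](=O)O)[C:9](=O)[CH2:1]1`. Here C1-C4 breaks, C4-C3 forms and C1-C9 forms, which gives `C[C:3]1([C:4](=O)O)[CH2:1][C:9]1=O`: a three-membered ring of C3, C9 and C1 with a ketone at C9, and C3 now bearing both the methyl and the acid group. Channel 2 is `C[C:3](=[C:9]=O)[CH2:1][C:4](=O)O>>C[C:3]([C:9](=O)[C:4](=O)O)=[CH2:1]`. Here C1-C4 breaks again, but C4-C9 forms, C1-C3 rises to a double bond and C3-C9 drops to a single bond. The product `[CH2:1]=[C:3](C)[C:9](=O)[C:4](=O)O` is open-chain, with the acid carbon attached to a ketone carbon and a terminal methylene on C3. In both channels the reacting atoms form a ring of four atoms at the transition state.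

What a forecaster who saw only the structures made of this. The forecaster reasoned that in channel 2 the acid carbon lands on the ketene carbon best able to accept it. It reasoned that the methylene left behind could simply become part of an alkene, and it expected little distortion at that saddle point. The forecaster pictured the channel 2 product as a conjugated arrangement. For channel 1 the forecaster argued that the acid carbon must go to a carbon that is not electrophilic, while a small ring with a ketone in it would have to close. It thought that bending the ketene and compressing angles at three carbons would go unrepaid by conjugation in the product. The forecaster expected that channel 2 would therefore have the lower barrier, and it expected a wide gap.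

Conventions for the energies: unless something else is named, an energy here is an electronic energy at B3LYP-D3/TZVP in the gas phase, and a barrier is counted from the reactant as the data set optimised it on its own. The energies are the RGD1 data set's own, at B3LYP-D3/TZVP; the set assigned each saddle point to its reaction with a trained classifier and reports no path followed from any of them at a DFT level; bond orders and charges are ours, at B3LYP-D3(BJ)/def2-SVP on the data set's geometries. On which barrier sits where: the blind forecast that channel 2 would have the lower barrier holds: the barrier in electronic energy at B3LYP-D3/TZVP in the gas phase (above the reactant as the data set optimised it on its own) on channel 1, 79.4 kcal/mol, is higher than that on channel 2, 72.7 kcal/mol. As for the size of the separation, the blind forecast of 12.0 kcal/mol for the gap by which channel 2 would lie below the other, both barriers taken in electronic energy at B3LYP-D3/TZVP in the gas phase (above the reactant as the data set optimised it on its own), came out 5.3 kcal/mol too large.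

Stated directly from the two computed barriers, the barrier in electronic energy at B3LYP-D3/TZVP in the gas phase (above the reactant as the data set optimised it on its own) of channel 2 lies 6.7 kcal/mol below that of channel 1. No winner is named among these channels: the data set holds further channels from this reactant that are not told here.

Reaction energies next: the reaction energy in electronic energy at B3LYP-D3/TZVP in the gas phase (between the molecules of the two sides, each as the data set optimised it on its own) on channel 2, 3.1 kcal/mol, is lower than that on channel 1, 17.8 kcal/mol.

Now the saddle points themselves. One convention to note: charges are IAO charges and bond orders are Wiberg bond orders in the IAO basis, at B3LYP-D3(BJ)/def2-SVP on the data set's geometries. On position, the transition state is central in both channels. For the two new bonds, C1-C9 stands at 77% of its change in bond order at the transition state of channel 1, and C4-C3 stands at 61% of its change in bond order. For the bond to the acid carbon that is given up, C1-C4 stands at 24% of its change in bond order. Setting these against each other: at the transition state of channel 1, C1-C4 is less advanced than C1-C9, and at the transition state of channel 1, C4-C3 is further along than C1-C4. In the other channel, C4-C9 stands at 39% of its change in bond order at the transition state of channel 2, and C1-C4 stands at 57% of its change in bond order.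

Charges on the shared atoms, channel against channel. The calculation puts a charge of -0.28 e on C1 at the transition state of channel 1, a charge of 0.48 e on C4 and a charge of 0.37 e on C9. The same three carbons carry a charge of -0.20 e on C1 at the transition state of channel 2, a charge of 0.38 e on C4 and a charge of 0.35 e on C9.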